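Where on its path does the saddle point lie when these two ketenes combine, and does this step go with the rest of its class?

Let us begin with the structures as drawn: `CC(Cl)=[C:6]=[O:8].O=[C:4]=[CH:9]Br>>C/C(Cl)=[C:6]1\[O:8][C:4](=O)[C@H:9]1Br`. In the ketene on the left, C6 is the central carbon of the cumulated unit. It is double-bonded to O8 on one side and, on the other, to an unlabelled carbon that carries a methyl group and a chlorine atom. In the ketene on the right, C4 is the central carbon, double-bonded to an unlabelled oxygen and to C9. C9 carries a bromine atom and a hydrogen. Bromine therefore sits directly on a reacting atom, while chlorine and the methyl group sit one atom away from C6.

As drawn, from left to right, this step is a [2+2] cycloaddition of two ketenes to a 4-alkylidene beta-lactone (the diketene type).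

Now let us follow the atoms. Two bonds form, and each joins one ketene to the other. C9-C6 is a new carbon-carbon bond, and C4-O8 is a new carbon-oxygen bond. In the ketene on the left, C6-O8 drops to a single bond. In the ketene on the right, C9-C4 drops to a single bond. Both of these pairs of atoms remain bonded to each other, and nothing breaks. Every atom of the two ketenes is still present in the product.

The product as drawn holds a four-membered ring of three carbons and one oxygen. Walk round it: C6 to O8, O8 to C4, C4 to C9, and C9 back to C6. C4 keeps its double bond to the outer oxygen, and this makes it the carbonyl carbon of the lactone, with O8 as the ring oxygen. C6 keeps its double bond to the carbon with the methyl group and the chlorine atom, and that carbon now stands outside the ring as the alkylidene group. C9 lies between C4 and C6 in the ring and still carries its bromine atom and its hydrogen. It is drawn as a stereocentre. Bromine thus stands on a ring carbon, and chlorine and the methyl group stand outside the ring.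

Counted from the complex of the two partners, the energies are electronic, at B3LYP-D3(BJ)/def2-SVP in the gas phase; how far a bond has come is measured by the share made of its change in Wiberg bond order from end to end of the path. 19.6 kcal/mol is the barrier, -33.6 kcal/mol the reaction energy. At the saddle point C9-C6 measures 1.90 Å (bond order 0.47) and C4-O8 measures 2.40 Å (bond order 0.10). At the saddle point the two forming bonds have come 28% of their way on the mean; its class, 251 steps computed alike, has a median of 33%, with eight of ten from 26% to 44%: this step lies inside that span. Cut in two at their median reaction energy, -30.8 kcal/mol, these steps part so: the more downhill half has its saddle points at a median of 28%, the other half at 39%: in this class the bonds have come less far at the saddle points of the more downhill steps; this step is of the more downhill half. Three classes computed alike, in the order of their median reaction energies, each with that median and with the median of how far the bonds have come at its saddle points: 410 steps of the kind a 1,3-dipolar cycloaddition of a nitrile sulfide to an alkene: -33.6 kcal/mol, 27%; this step's own class, 251 steps: -30.8 kcal/mol, 33%; 408 steps of the kind a cheletropic loss of sulfur dioxide from a 3-sulfolene to a diene: +1.1 kcal/mol, 54%. Over the steps of this step's class the bond in C9-C6's place is the further along at the saddle point in 97 of every 100, the one in C4-O8's place in 0; in 3 the two are level or no call can be made; in this step C9-C6 is the further along. In this step's class the bonds have come within 11 points of the class's median in eight of ten or more of the steps: so much to allow for on a next step of the class; less far the more downhill that next step is. At the more reliable ωB97M-V/def2-TZVP the median reaction energy for the 1,3-dipolar cycloaddition of a nitrile sulfide to an alkene would be about -44 kcal/mol in place of -33.6 kcal/mol. At ωB97M-V/def2-TZVP the median reaction energy for the cheletropic loss of sulfur dioxide from a 3-sulfolene to a diene would be about +14 kcal/mol in place of +1.1 kcal/mol.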